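`COc1ccc([S@:1](=[O:8])[S:2][CH3:4])cc1`

Groups first. S1 carries a para-methoxyphenyl ring, a double bond to O8 and a single bond to S2. S2 carries a methyl group, whose carbon is C4, and H4 is one of the three hydrogens on that carbon. O8 has S1 as its one neighbour. The reaction as drawn: `COc1ccc([S@:1](=[O:8])[S:2][CH3:4])cc1>>COc1ccc([S:1][OH:8])cc1.[S:2]=[CH2:4]`. As drawn, from left to right, this step is a syn elimination of a thiosulfinate over five centres, giving a thiocarbonyl compound and a sulfenic acid. Two bonds break: H4-C4 on the methyl carbon and S1-S2 between the two sulfur atoms. One bond forms, H4-O8, which puts the methyl hydrogen on the oxygen. C4-S2 rises to a double bond. In the sulfenic acid, O8 now bears the former H4 and is singly bonded to S1, while S1 has two neighbours, the ring and O8, and its drawn configuration is gone. In the thiocarbonyl product, C4 bears two hydrogens and a double bond to S2, and S2 has no other neighbour. Gas phase, electronic energies, barriers from the reactant at its lowest located minimum; the geometries come from B3LYP-D3(BJ)/def2-SVP. +11.8 kcal/mol: by so much this step's barrier moves from B3LYP-D3(BJ)/def2-SVP, 18.6 kcal/mol, to ωB97M-V/def2-TZVP, 30.4 kcal/mol. Computed alike, 96 steps of its class show a median move of +10.6 kcal/mol; the middle eight tenths reach from +9.5 kcal/mol to +11.8 kcal/mol: this step lies at the upper edge of that span. The barrier at ωB97M-V/def2-TZVP of a next step computed alike is estimated by its barrier at B3LYP-D3(BJ)/def2-SVP with the class's median added, give or take 1.2 kcal/mol: in eight of ten cases or more a counted step stayed within the allowance. Left as it stands, this step's 18.6 kcal/mol at B3LYP-D3(BJ)/def2-SVP lies 11.8 kcal/mol from its barrier at ωB97M-V/def2-TZVP; the median puts the sum at 29.2 kcal/mol, a distance of 1.2 kcal/mol: within the allowance. This step belongs to the 96 steps counted.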